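`CC(C)/[CH:4]=[S+:5]/[O-:1].C[C:2](C)=[CH:6]C(F)F>>CC(C)[C@@H:4]1[S:5][O:1][C:2](C)(C)[C@H:6]1C(F)F`

`CC(C)/[CH:4]=[S+:5]/[O-:1].C[C:2](C)=[CH:6]C=O>>CC(C)[C@@H:4]1[S:5][O:1][C:2](C)(C)[C@H:6]1C=O`

The pair shown is made of two reactions of a single class: from left to right as drawn, a 1,3-dipolar cycloaddition of a sulfine (a thiocarbonyl oxide) to an alkene each time.

The single change between the two reactions is the group on C6: difluoromethyl in the difluoromethyl member, formyl in the formyl member. The left-hand side of each reaction holds two molecules. One is the same sulfine in both members, with an isopropyl group and a hydrogen on C4, C4 doubly bonded to S5, and O1 on S5; S5 carries a formal positive charge and O1 a formal negative charge. The other is an alkene with a double bond C6-C2; C2 bears two methyl groups, and C6 bears a hydrogen and the changed group. The right-hand side of each reaction holds one neutral molecule, a ring of five atoms running C4, S5, O1, C2, C6 and back to C4. In both members the bonds C4-C6 and O1-C2 form. C4-S5 drops to a single bond, and C6-C2 drops to a single bond. The formal charges on S5 and O1 are gone. On the left-hand side the changed group sits on C6, an end of the alkene double bond. On the right-hand side it sits on the same atom, now a ring carbon bonded to C4 and C2.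

The same structures, those optimised at B3LYP-D3(BJ)/def2-SVP, are used at both levels; which member has the lower, that is the more negative, reaction energy is said only for differences above 1.0 kcal/mol; a reaction energy is, for both members, the difference between the separate, relaxed molecules of the two sides, left-hand side subtracted from right-hand side; only the level changes; the reaction energies stay electronic and in the gas phase.

For the reaction energy at M06-2X/def2-TZVP the calculation returns -39.7 kcal/mol for the difluoromethyl member and -36.0 kcal/mol for the formyl member; the difluoromethyl member's reaction energy is the lower of the two, by 3.7 kcal/mol.

The difluoromethyl member has a reaction energy of -39.5 kcal/mol at ωB97M-V/def2-TZVP, the formyl member one of -35.7 kcal/mol; the difluoromethyl member's reaction energy is the lower of the two, by 3.8 kcal/mol.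

The difference, the formyl member's reaction energy less the difluoromethyl member's, is what a formal exchange would cost or give: the formyl member's reaction forwards together with the difluoromethyl member's backwards.

Between M06-2X/def2-TZVP and ωB97M-V/def2-TZVP the shifts in reaction energy are +0.2 kcal/mol for the difluoromethyl member, +0.3 kcal/mol for the formyl member; the difference between the two changes by 0.1 kcal/mol, from +3.7 kcal/mol to +3.8 kcal/mol.

Within the class (480 counted pairs from 376 reactions), a reaction energy shifts by 0.6 kcal/mol in the median, a difference by 0.3 kcal/mol (sizes only); eight in ten differences change by 0.7 kcal/mol at most; a lower member can be named at M06-2X/def2-TZVP in 354 pairs: at ωB97M-V/def2-TZVP the same member is lower in 334, the other in none, and the call is too close in 20; this pair is part of that count.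

For a pair of the class that was not counted, the difference at M06-2X/def2-TZVP is kept as the estimate at ωB97M-V/def2-TZVP, with 0.7 kcal/mol either way covering eight cases out of ten; in 334 of the 354 ranked pairs the lower member stays the same; for a single reaction energy the median shift is 0.6 kcal/mol, two times the difference's 0.3 kcal/mol or more; whether either level is right in itself, these counts do not say.

Carried over unchanged, this pair's difference would be off by 0.1 kcal/mol, within the 0.7 kcal/mol allowed; the ranking is the same both times: the difluoromethyl member lies lower at M06-2X/def2-TZVP and at ωB97M-V/def2-TZVP.

How often such an estimate holds was counted on some computed cases of the class; for further cases it may hold less often.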